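Take a look at the step as drawn, `C[CH:6]=[N+:1]=[N-:3].CCO[C:9]#[CH:5]>>CCO[C:9]1=[CH:5][N:3]=[N:1][C@@H:6]1C`, and start with the groups at the reacting atoms: in the diazo compound C6 carries a methyl group and a hydrogen, and in the alkyne C9 carries an ethoxy group, bound through its oxygen, while C5 carries a hydrogen. As drawn, from left to right, this step is a 1,3-dipolar cycloaddition of a diazo compound to an alkyne. What does each molecule bring? The diazo compound brings the chain C6, N1, N3, with a formal plus charge on N1 and a formal minus charge on N3. The alkyne brings C9 and C5, joined by a triple bond. What is new on the product side? C6-C9 forms and N3-C5 forms, and these two new bonds close a five-membered ring of C6, N1, N3, C5 and C9. And what is gone? C6-N1 drops to a single bond, and C9-C5, a triple bond in the alkyne, is a double bond in the product. The formal charges on N1 and N3 are gone too. You can also see that C6 is drawn as a stereocentre in the product. The two reaction energies told here are taken between the separate, relaxed molecules of the two sides, as the product side's energy less the reactant side's; energies, geometries and harmonic frequencies alike come from B3LYP-D3(BJ)/def2-SVP, gas phase; throughout this class two molecules become one. For this step the calculation gives a reaction energy of -65.4 kcal/mol in electronic energy and of -60.1 kcal/mol with zero-point energy: its correction is +5.3 kcal/mol. The correction is a change in zero-point energy, the energy that every vibration keeps even at absolute zero: two molecules end as one, so free motion has turned into further vibrations, and the product side holds more zero-point energy. For the 22,029 computed steps of whatever class in which two molecules become one, the largest with 28 non-hydrogen atoms, +4.5 kcal/mol is the median correction, and from +3.4 kcal/mol to +5.6 kcal/mol lie four in five; a step of an unknown class can go by this: add 4.5 kcal/mol to its electronic reaction energy, give or take 1.1 kcal/mol. That margin comes from the classes counted, most of them cycloadditions, and holds less often outside them. In this one class 479 steps are counted: median correction +4.5 kcal/mol, four fifths of them between +3.7 kcal/mol and +5.4 kcal/mol; the step told here stands inside that range. The reaction energy with zero-point energy of a further step of this class is estimated by its electronic reaction energy plus 4.5 kcal/mol, the margin being 0.9 kcal/mol, that range's farthest reach from its median; the margins told here describe the correction's spread, not the reaction energy's accuracy. On this step, by the count of molecules alone, -65.4 kcal/mol plus 4.5 kcal/mol gives -60.9 kcal/mol, 0.8 kcal/mol from the computed -60.1 kcal/mol: inside the count's margin of 1.1 kcal/mol. The class's rule, worked likewise: -65.4 kcal/mol plus 4.5 kcal/mol gives -60.9 kcal/mol, 0.8 kcal/mol from the computed -60.1 kcal/mol, inside the class's margin of 0.9 kcal/mol; on this step neither rule is the closer.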